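`CC[N:3]=[N+:5]=[N-:4].C[C:9]#[C:6]c1cccnc1>>CC[n:3]1[n:5][n:4][c:6](-c2cccnc2)[c:9]1C`

`C=C[N:3]=[N+:5]=[N-:4].C[C:9]#[C:6]c1cccnc1>>C=C[n:3]1[n:5][n:4][c:6](-c2cccnc2)[c:9]1C`

The two reactions shown share their class: either one, taken from left to right as drawn, is a 1,3-dipolar cycloaddition of an azide to an alkyne.

The single change between the two structures is one group: an ethyl group in the ethyl member, a vinyl group in the vinyl member. On the left-hand side of each reaction stand two separate molecules. One is the azide, a chain of three nitrogen atoms N3, N5 and N4, with a formal positive charge on N5 and a formal negative charge on N4. The other is the same alkyne in both members, with the triple bond between C9 and C6; C9 carries a methyl group and C6 a pyridine ring. On the right-hand side stands one molecule, a five-membered ring of N3, N5, N4, C6 and C9, a triazole free of formal charges. Two bonds are new on that side, the same two in both members: N3-C9 forms and N4-C6 forms. These close the ring. The triple bond of the alkyne is gone, and so are the two cumulated double bonds of the azide; C9 and C6, like N3, N5 and N4, stay linked as neighbours in the ring. The changed group stands on N3 on both sides, directly on an atom whose bonds change: on the azide end at the left, on a ring nitrogen at the right.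

What is compared throughout is the electronic reaction energy at B3LYP-D3(BJ)/def2-SVP; reaction energies are ranked with their signs, the more negative being the lower, and not ranked at 1.0 kcal/mol or less apart; reactants and products keep their gas-phase structures, and the solvent model is applied to these in a single-point calculation; both reaction energies are defined alike: the difference between the separate, relaxed molecules of the two sides, with the left-hand side subtracted. The reaction energies in the gas phase are -73.7 kcal/mol (the ethyl member) and -69.6 kcal/mol (the vinyl member); the two differ by 4.1 kcal/mol, with the ethyl member the lower. In a conductor-like polarizable continuum model of toluene the reaction energy of the ethyl member is -74.7 kcal/mol and that of the vinyl member -70.6 kcal/mol; the ethyl member's reaction energy is the lower of the two, by 4.1 kcal/mol. The difference, the vinyl member's reaction energy less the ethyl member's, is what a formal exchange would cost or give: the vinyl member's reaction forwards together with the ethyl member's backwards. The step from the gas phase to the conductor-like model of toluene changes the reaction energy of the ethyl member by -1.0 kcal/mol and that of the vinyl member by -1.0 kcal/mol; the difference is +4.1 kcal/mol both times: unchanged to the tenth. For 420 pairs from 327 reactions of the class, this change of medium shifts a reaction energy by 0.6 kcal/mol and the difference within a pair by 0.2 kcal/mol, median sizes; in eight pairs out of ten the difference changes by at most 0.6 kcal/mol; for the 264 pairs that can be ranked in the gas phase, the ranking in the conductor-like model of toluene is the same in 237, reversed in none and too close to call in 27; this pair is part of that count. If the pair is a new one of this class, no correction is applied: the difference in the gas phase is taken over in the conductor-like model of toluene, and eight times out of ten that misses by 0.6 kcal/mol or less; of the 264 ranked pairs the ranking survives in 237; single reaction energies are shifted at least twice as much, 0.6 kcal/mol against 0.2 kcal/mol in the median; the accuracy of the continuum model is not what these counts test. In this pair the difference is the same to the tenth at both settings, within the rule's 0.6 kcal/mol; in the gas phase as in the conductor-like model of toluene, the lower reaction energy belongs to the ethyl member.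

How often such an estimate holds was counted on some computed cases of the class; for further cases it may hold less often.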